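`Cc1ccc(-[n:7]2[n:5][n:8][c:1](C)[n:3]2)cc1`

Two bonds have to be broken, C1-N8 and N7-N5, and in `Cc1ccc(-[n:7]2[n:5][n:8][c:1](C)[n:3]2)cc1>>Cc1ccc([N-:7][N+:3]#[C:1]C)cc1.[N:5]#[N:8]` neither product holds a bond between atoms that were apart in the reactant. As drawn, from left to right, this step is a loss of dinitrogen from a 2,5-disubstituted tetrazole to a nitrile imine. The reactant `Cc1ccc(-[n:7]2[n:5][n:8][c:1](C)[n:3]2)cc1` is a five-membered ring of four nitrogen atoms and one carbon atom, in the ring order N7, N5, N8, C1, N3. Of these five atoms, N7 and C1 each have three neighbours, while N5, N8 and N3 have two each, and none of the five bears a hydrogen. The one ring carbon, C1, carries a methyl group. N7 carries a benzene ring with a second methyl group para to the nitrogen, and this aryl group is drawn unchanged on both sides of the arrow. The two bonds that break stand on opposite sides of the neighbouring atoms N5 and N8, so these two atoms leave the ring as one unit, `[N:5]#[N:8]`, in which N5-N8 is drawn as a triple bond. One molecule thus gives two. What remains of the ring is the open chain of C1, N3 and N7 in `C[C:1]#[N+:3][N-:7]c1ccc(C)cc1`. There C1-N3 is drawn as a triple bond, and C1 has the methyl group and N3 as its two neighbours. N3 bears a formal positive charge, and N7, still attached to N3 and to the aryl group, bears a formal negative charge. The reactant is drawn with no formal charges, and the two in this product cancel. Barriers from the minimum at the reactant end of the path, in electronic energy, in the gas phase, on geometries optimised at B3LYP-D3(BJ)/def2-SVP. From M06-2X/def2-TZVP to ωB97M-V/def2-TZVP this step's barrier goes from 46.1 kcal/mol to 47.4 kcal/mol: by +1.3 kcal/mol. In its class, 40 steps computed alike, the same change comes to +1.3 kcal/mol in the median and to between +0.4 kcal/mol and +1.5 kcal/mol in eight of ten: this step lies inside that span. The barrier at M06-2X/def2-TZVP with the class's median added came within 0.9 kcal/mol of the barrier at ωB97M-V/def2-TZVP in eight of ten or more of these steps: allow for as much on a next step of the class. For this step the sum is 47.4 kcal/mol and the barrier at ωB97M-V/def2-TZVP 47.4 kcal/mol: 0.0 kcal/mol apart, within the allowance.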